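`[Ru:2]<-1([Cl:5])([Cl:4])(<-[C]2N(C=CN2c2c(cccc2C)C)c2c(C)cccc2C)(<-[CH:1](=[CH2:6]1)C[C@H]1C(=O)O[C@@H]2[C@H]1N(CC2)C(OCC)=O)=[CH:3]c1ccc(cc1)F`

I start with what stays. Both sides keep the fluorophenyl ring on C3. Both keep the bicyclic lactone, with its ethyl carbamate on the ring nitrogen, joined to C1 through a methylene link. C1-C6 stays bonded, and Ru2-C3 stays bonded too. Now I set down the whole step.

`[Ru:2]<-1([Cl:5])([Cl:4])(<-[C]2N(C=CN2c2c(cccc2C)C)c2c(C)cccc2C)(<-[CH:1](=[CH2:6]1)C[C@H]1C(=O)O[C@@H]2[C@H]1N(CC2)C(OCC)=O)=[CH:3]c1ccc(cc1)F>>[Ru:2]1([Cl:4])(<-[C]2N(c3c(C)cccc3C)C=CN2c2c(C)cccc2C)([C@H:1]([CH2:6][C@@H:3]1c1ccc(cc1)F)C[C@H]1C(=O)O[C@@H]2[C@H]1N(C(=O)OCC)CC2)[Cl:5]`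

Arrows mark atoms through which ligands lend electrons to the metal, and neighbouring carbons with arrows are held side-on as one unit. In the starting complex Ru2 carries a dixylyl imidazolylidene carbene and two chloride ligands. I follow only Ru2, C1, C3 and C6 from here. The step is a cycloaddition of a bound alkene to a ruthenium-carbon double bond. As drawn, C3-C6 forms; the side-on hold of the alkene gives way to a bond from C1 to Ru2. In the final drawing I trace one new ring through Ru2, C1, C6 and C3. A neural network potential named OrbMol v2 gave geometries and energies; OrbMol v2 was fitted to ωB97M-V/def2-TZVPD; a small network taught at that level on like steps corrected both geometries and energies. The complex was taken as a singlet throughout.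

The forecaster had the structures, the type of step, the method and a remark on the start, but no number. The forecaster began with the metal, an electron-poor dichloride fragment holding the alkene side-on under a strongly donating carbene. That donor sat opposite the forming ring and pushed electron density onto the metal, which promised easy closure and a product able to compete with the side-on complex. The forecaster then paired the unhindered terminal carbon C6 with the carbene carbon C3, leaving the bulky bicyclic group on C1, away from the forming bond. Against this it counted the conjugation C3 lost with the fluorophenyl ring, the strain of the new ring, and the press of the substituents at C1 and C3 on the xylyl rings and chlorides, while the para fluorine seemed of little weight. The motion looked like a concerted rotation and closure inside an already organised complex, which argued for a low barrier and an early to central saddle point. Swapping the double bonds of the alkene and the carbene for single bonds looked about thermoneutral, and the method's liking for compact metallacycles tipped the forecaster towards a slightly exothermic step.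

Now I turn to the calculation. How tall is the climb? Barriers count from the starting form, in gas-phase electronic energy. The climb comes to a barrier of 2.9 kcal/mol. The barrier rests on a single initial conformer. For the barrier the forecast was 7.0 kcal/mol, 4.1 kcal/mol too high. Zero-point energy is left out of the electronic energies. The final form faces a return barrier of 6.6 kcal/mol. In one direction, forward or back, the barrier is near the error of the method. The step ends 3.7 kcal/mol below its start. On end minus start the forecaster gave -2.5 kcal/mol, which is 1.2 kcal/mol too high.

How long is the forming bond? C3-C6 passes from 2.05 Å at the top of the barrier to 1.58 Å in the final form. For C3-C6 at the saddle point the guess came to 2.10 Å, 0.05 Å too long. I check the old bonds next. At the top of the barrier C1-C6 stands at 1.43 Å; it is 1.36 Å in the starting form and 1.59 Å in the final form. Ru2-C3 is 1.86 Å at the top of the barrier, against 1.83 Å in the starting form and 1.97 Å in the final form. Then I check the metal. Ru2-C1 is 2.10 Å at the top of the barrier and 1.94 Å in the final form. At the top of the barrier Ru2-C6 is 2.25 Å, in the final form 2.20 Å. At the end C6 is within reach of Ru2, a contact that is not drawn. Last I look at the chlorides. In the starting form the angle Cl5-Ru2-Cl4 is 172°, at the top of the barrier 173°, in the final form 176°.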